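Which bonds have to be made and broken in `[CH3:8][OH:4].CCC/[N:7]=[CH:1]/c1ccccc1>>[CH2:8]=[O:4].CCC[NH:7][CH2:1]c1ccccc1`, and what does the barrier of this reaction come to?

Two bonds have to be made, H8-C1 and H4-N7, and two have to be broken, H8-C8 and O4-H4. As drawn, from left to right, this step is an uncatalysed transfer of two hydrogens from an alcohol to an imine.

Let us take the two molecules in turn. The alcohol `[CH3:8][OH:4]` is methanol, with one carbon, C8, and one oxygen, O4. C8 bears three hydrogens, and of these we call the one that moves H8; the other two stay on C8. O4 bears one hydrogen, H4, the hydrogen of the hydroxyl group.

The imine `CCC/[N:7]=[CH:1]/c1ccccc1` has a carbon-nitrogen double bond between C1 and N7. C1 bears one hydrogen and a phenyl ring. N7 bears a propyl chain and has no hydrogen at all. So each end of the double bond is the place where one new hydrogen arrives.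

Now read the labels across the arrow. H8 leaves C8 and ends up on C1: H8-C8 is lost and H8-C1 is the new bond. H4 leaves O4 and ends up on N7: O4-H4 is lost and H4-N7 is the new bond. The hydrogen taken from carbon stays on a carbon, and the hydrogen taken from oxygen lands on nitrogen. Two further bonds change with them: C8-O4 rises to a double bond, and C1-N7 drops to a single bond.

On the right of the arrow stand `[CH2:8]=[O:4]`, which is formaldehyde, with its new carbon-oxygen double bond, and `CCC[NH:7][CH2:1]c1ccccc1`, a secondary amine, in which C1 is a methylene carbon carrying the phenyl ring and N7 bears the former H4 beside the propyl chain.

Both barriers count from the separated molecules, at B3LYP-D3(BJ)/def2-SVP, with geometries and harmonic frequencies of that level, as ideal gases at 298.15 K and 1 atm each; in this class two molecules meet at the saddle point. The Gibbs free energy of activation is the electronic barrier plus the changes in zero-point energy and thermal enthalpy, plus the entropy term, which is minus the temperature times the change in entropy. The barrier goes from 20.5 kcal/mol in electronic energy to 30.7 kcal/mol in free energy: by +10.2 kcal/mol. By itself the entropy term is +12.5 kcal/mol: two molecules that moved freely are one unit at the saddle point, and that motion is now vibration. 76 reactions of the class are counted: their median correction is +10.6 kcal/mol, and four of five run from +10.0 kcal/mol to +12.3 kcal/mol; here it lies inside that range. A margin of 1.7 kcal/mol around the electronic barrier plus 10.6 kcal/mol took in at least four in five of these reactions: keep it for a further reaction. This reaction's own sum, 31.1 kcal/mol, misses the computed 30.7 kcal/mol by 0.4 kcal/mol: inside the margin. This step's electronic barrier is better taken from ωB97M-V/def2-TZVP, which on the same geometries gives 30.8 kcal/mol.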